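What does the step `C/[CH:6]=[S+:5]/[O-:3].CO[CH:9]=[CH2:7]>>CO[C@@H:9]1[O:3][S:5][C@H:6](C)[CH2:7]1` change in its two molecules, and what barrier does the calculation give for it?

A methyl group and one hydrogen sit on C6, the carbon end of `C/[CH:6]=[S+:5]/[O-:3]`. C6 is doubly bonded to S5, and S5 also carries O3. As drawn, S5 bears a formal positive charge and O3 a formal negative charge. In the partner `CO[CH:9]=[CH2:7]`, a methoxy group and one hydrogen sit on C9. C7, doubly bonded to C9, is a methylene end with two hydrogens.

The step drawn here, read from left to right, is a 1,3-dipolar cycloaddition of a sulfine (a thiocarbonyl oxide) to an alkene.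

The sulfine brings a chain of three atoms to the step: C6, S5 and O3. The alkene brings two atoms: C7 and C9. Each end of the chain meets one carbon of the alkene, and two bonds form between the molecules. The carbon-carbon bond C6-C7 forms at the methyl-bearing end of the sulfine. The carbon-oxygen bond O3-C9 forms at the methoxy-bearing carbon of the alkene. C6-S5 drops to a single bond, and C7-C9 drops to a single bond. At the saddle point the reacting atoms form a ring of five atoms, and the shape of this transition state is endo.

The product `CO[C@@H:9]1[O:3][S:5][C@H:6](C)[CH2:7]1` carries no formal charge. What is new in it is a five-membered ring of one oxygen, one sulfur and three carbons. C9 now bears the methoxy group, one hydrogen and O3, while C6 bears the methyl group, one hydrogen and S5. C7 is a methylene group between them.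

The geometries come from B3LYP-D3(BJ)/def2-SVP; the barriers, electronic energies in the gas phase, count from the separated molecules. At B3LYP-D3(BJ)/def2-SVP this step's barrier is 3.6 kcal/mol, at ωB97M-V/def2-TZVP 14.5 kcal/mol: a move by +10.9 kcal/mol. Over 423 steps of the class, computed alike, that change has a median of +11.7 kcal/mol; its middle eight tenths run from +10.7 kcal/mol to +12.6 kcal/mol: this step lies inside that span. The barrier at B3LYP-D3(BJ)/def2-SVP with the class's median added came within 1.0 kcal/mol of the barrier at ωB97M-V/def2-TZVP in eight of ten or more of these steps: allow for as much on a next step of the class. Tried on this step: 15.3 kcal/mol expected, 14.5 kcal/mol found at ωB97M-V/def2-TZVP: off by 0.8 kcal/mol, inside the allowance.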